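The reaction as drawn is `[CH:6]#[N+:1][NH-:4].C1CC[C:5](C2OCCO2)=[CH:9]C1>>C1CC[C@@:5]2(C3OCCO3)[CH:6]=[N:1][NH:4][C@H:9]2C1`. On the ring partner, C5 and C9 share the double bond of a six-membered carbocycle. C5 bears the cyclic acetal group and a ring methylene, and C9 bears one hydrogen and the other ring methylene. On the dipole, C6 bears one hydrogen and is triple-bonded to N1, which carries the formal positive charge. N4 bears one hydrogen and the formal negative charge. Two bonds form, C6-C5 and N4-C9. C5-C9 drops to a single bond, and C6-N1 drops to a double bond. The product holds a new five-membered ring of C5, C6, N1, N4 and C9, and C5 becomes a quaternary centre.

As drawn, from left to right, this step is a 1,3-dipolar cycloaddition of a nitrile imine to an alkene.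

The forecaster reasoned that the dipole was high in energy and poorly stabilized. It thought that the frontier orbitals would match an ordinary alkene, which should make the addition easy. The forecaster judged the alkene to be electronically close to an unactivated cycloalkene. The forecaster expected the quaternary centre at C5 to make the saddle point harder to reach than for a terminal alkene. The forecaster expected the step to release energy because two pi bonds would be traded for two sigma bonds and a new ring. It reasoned that the quaternary centre and the ring fusion would trim that release.

The setting, unless another is named: electronic energy, ωB97M-V/def2-TZVP//B3LYP-D3(BJ)/def2-SVP, the gas phase, with a barrier measured from the separated molecules. Counted this way, the saddle point has a barrier that comes to 10.2 kcal/mol in electronic energy above the separated molecules at ωB97M-V/def2-TZVP//B3LYP-D3(BJ)/def2-SVP in the gas phase. The blind forecast of 13.0 kcal/mol for the barrier in electronic energy above the separated molecules at ωB97M-V/def2-TZVP//B3LYP-D3(BJ)/def2-SVP in the gas phase came out 2.8 kcal/mol too high.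

The next kind of energy brings a barrier that comes to 11.4 kcal/mol in electronic energy with zero-point energy above the separated molecules at ωB97M-V/def2-TZVP//B3LYP-D3(BJ)/def2-SVP in the gas phase. Enthalpy gives a barrier that comes to 10.8 kcal/mol in enthalpy above the separated molecules at ωB97M-V/def2-TZVP//B3LYP-D3(BJ)/def2-SVP in the gas phase. Free energy gives a barrier that comes to 23.4 kcal/mol in free energy (harmonic, 1 atm) above the separated molecules at ωB97M-V/def2-TZVP//B3LYP-D3(BJ)/def2-SVP in the gas phase. The treatment of low modes after Grimme places each vibration's entropy between that of a harmonic oscillator and that of a free rotor, the softer vibration standing nearer the rotor, while zero-point energy and enthalpy stay harmonic. With that treatment the step has a barrier that comes to 23.6 kcal/mol in free energy (low modes after Grimme, 1 atm) above the separated molecules at ωB97M-V/def2-TZVP//B3LYP-D3(BJ)/def2-SVP in the gas phase. A change of standard state brings a barrier that comes to 21.5 kcal/mol in free energy (harmonic, 1 M) above the separated molecules at ωB97M-V/def2-TZVP//B3LYP-D3(BJ)/def2-SVP in the gas phase. Its low-mode counterpart is a barrier that comes to 21.7 kcal/mol in free energy (low modes after Grimme, 1 M) above the separated molecules at ωB97M-V/def2-TZVP//B3LYP-D3(BJ)/def2-SVP in the gas phase.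

The complex of the two partners is the other starting point. From it the step has a barrier that comes to 16.4 kcal/mol in electronic energy above the complex of the two partners at ωB97M-V/def2-TZVP//B3LYP-D3(BJ)/def2-SVP in the gas phase. The same starting point gives a barrier that comes to 19.1 kcal/mol in free energy (harmonic, 1 M) above the complex of the two partners at ωB97M-V/def2-TZVP//B3LYP-D3(BJ)/def2-SVP in the gas phase. With the low-mode treatment it gives a barrier that comes to 17.7 kcal/mol in free energy (low modes after Grimme, 1 M) above the complex of the two partners at ωB97M-V/def2-TZVP//B3LYP-D3(BJ)/def2-SVP in the gas phase. Counted from the complex of the two partners the barrier in electronic energy at B3LYP-D3(BJ)/def2-SVP in the gas phase is 8.8 kcal/mol higher than counted from the separated molecules. The depth of the complex is no sharp number here: in a double-zeta basis close partners borrow each other's basis functions, and that lowers both the complex and the transition state by a few kcal/mol against the separated molecules.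

The separated sides show a reaction energy of -68.5 kcal/mol in electronic energy between the separate, relaxed molecules of the two sides at ωB97M-V/def2-TZVP//B3LYP-D3(BJ)/def2-SVP in the gas phase. The ends of the path show a reaction energy of -56.7 kcal/mol in electronic energy between the minima at the two ends of the path at ωB97M-V/def2-TZVP//B3LYP-D3(BJ)/def2-SVP in the gas phase. The same minima show a reaction energy of -48.4 kcal/mol in electronic energy between the minima at the two ends of the path at B3LYP-D3(BJ)/def2-SVP in the gas phase. For the energy of the whole step, the blind forecast of -44.0 kcal/mol for the reaction energy in electronic energy between the separate, relaxed molecules of the two sides at ωB97M-V/def2-TZVP//B3LYP-D3(BJ)/def2-SVP in the gas phase came out 24.5 kcal/mol too high.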